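Bonds to make and break in `CC(=O)Oc1cn[c:3]([N:9]=[N+:8]=[N-:2])[n:1]c1>>CC(=O)Oc1cn[c:3]2[n:9][n:8][n:2][n:1]2c1`: N1-N2 forms, and it is the only new bond. No bond breaks outright. C3-N9 gains double-bond character, and the computed bond order of N8-N2 goes down. Reading the drawing: C3 sits in a six-membered ring with two ring nitrogens, one of them N1. The chain on C3 runs N9, N8, N2, and its end atom bonds to N1, so a new ring closes. The product as drawn has a five-membered ring fused to the six-membered one. On the left, N8 carries a formal plus charge and N2 a formal minus charge; the right side shows no formal charges. The acetate ester group carries no labels and none of its bonds changes. One molecule goes in and one comes out.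

As drawn, from left to right, this step is an azide-tetrazole ring closure.

How high is the saddle point between these two structures? And when I write "the barrier", which number do I mean? One saddle point, several correct numbers, so each one keeps its description.

To start, the convention: unless something else is named, an energy here is an electronic energy at ωB97M-V/def2-TZVP on geometries from B3LYP-D3(BJ)/def2-SVP in the gas phase, and a barrier is counted from the reactant at its lowest located minimum. For this saddle point the calculation gives a barrier in electronic energy above the reactant at its lowest located minimum at ωB97M-V/def2-TZVP//B3LYP-D3(BJ)/def2-SVP in the gas phase that comes to 23.9 kcal/mol.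

Now the kinds of energy, one at a time. With zero-point energy included, the step has a barrier in electronic energy with zero-point energy above the reactant at its lowest located minimum at ωB97M-V/def2-TZVP//B3LYP-D3(BJ)/def2-SVP in the gas phase that comes to 23.3 kcal/mol. Enthalpy is the next kind to try. Here the step shows a barrier in enthalpy above the reactant at its lowest located minimum at ωB97M-V/def2-TZVP//B3LYP-D3(BJ)/def2-SVP in the gas phase that comes to 22.7 kcal/mol. Seen from the level of the geometries, going from electronic energy to enthalpy at B3LYP-D3(BJ)/def2-SVP in the gas phase lowers the barrier, counted from the reactant at its lowest located minimum, by 1.2 kcal/mol.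

Where does free energy put the saddle point? The step comes out with a barrier in free energy (harmonic, 1 atm) above the reactant at its lowest located minimum at ωB97M-V/def2-TZVP//B3LYP-D3(BJ)/def2-SVP in the gas phase that comes to 24.5 kcal/mol. And what does the treatment of the low modes do to that figure? The answer is a barrier in free energy (low modes after Grimme, 1 atm) above the reactant at its lowest located minimum at ωB97M-V/def2-TZVP//B3LYP-D3(BJ)/def2-SVP in the gas phase that comes to 24.2 kcal/mol.

Then the standard state. For a dissolved species, the standard state of a free energy is the reference concentration at which that free energy is quoted. Switching it gives a barrier in free energy (harmonic, 1 M) above the reactant at its lowest located minimum at ωB97M-V/def2-TZVP//B3LYP-D3(BJ)/def2-SVP in the gas phase that comes to 24.5 kcal/mol, and the version with the Grimme low modes has a barrier in free energy (low modes after Grimme, 1 M) above the reactant at its lowest located minimum at ωB97M-V/def2-TZVP//B3LYP-D3(BJ)/def2-SVP in the gas phase that comes to 24.2 kcal/mol.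

Next, keep the geometries and swap the level of theory: what does each one give? The barrier in electronic energy above the reactant at its lowest located minimum in the gas phase, always with the saddle point and the minima on both sides as optimised at B3LYP-D3(BJ)/def2-SVP, comes to 24.8 kcal/mol at B3LYP-D3(BJ)/def2-SVP, 26.6 kcal/mol at M06-2X/6-311+G(d,p), 25.2 kcal/mol at M06-2X/6-31G(d), 25.1 kcal/mol at ωB97X-D/6-311+G(d,p) and 23.9 kcal/mol at ωB97M-V/def2-TZVP. Each of the others can also be set against the level the geometries came from. First comparison: set against B3LYP-D3(BJ)/def2-SVP, M06-2X/6-311+G(d,p)//B3LYP-D3(BJ)/def2-SVP raises the barrier, counted from the reactant at its lowest located minimum, by 1.7 kcal/mol, both in electronic energy in the gas phase. Next, set against B3LYP-D3(BJ)/def2-SVP, M06-2X/6-31G(d)//B3LYP-D3(BJ)/def2-SVP moves the barrier, counted from the reactant at its lowest located minimum, by 0.4 kcal/mol, which counts as about the same, both in electronic energy in the gas phase. And set against B3LYP-D3(BJ)/def2-SVP, ωB97X-D/6-311+G(d,p)//B3LYP-D3(BJ)/def2-SVP moves the barrier, counted from the reactant at its lowest located minimum, by 0.3 kcal/mol, which counts as about the same, both in electronic energy in the gas phase.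

Last, the solvent shifts, two continuum models for each of two solvents. One pair: going from the gas phase to a conductor-like polarizable continuum model of acetonitrile at B3LYP-D3(BJ)/def2-SVP, in electronic energy, lowers the barrier, counted from the reactant at its lowest located minimum, by 1.8 kcal/mol; going from the gas phase to the SMD (solvation model based on density) continuum model of acetonitrile at B3LYP-D3(BJ)/def2-SVP, in electronic energy, lowers the barrier, counted from the reactant at its lowest located minimum, by 2.6 kcal/mol. The other pair: going from the gas phase to a conductor-like polarizable continuum model of toluene at B3LYP-D3(BJ)/def2-SVP, in electronic energy, moves the barrier, counted from the reactant at its lowest located minimum, by 0.9 kcal/mol, which counts as about the same; going from the gas phase to the SMD (solvation model based on density) continuum model of toluene at B3LYP-D3(BJ)/def2-SVP, in electronic energy, lowers the barrier, counted from the reactant at its lowest located minimum, by 1.5 kcal/mol.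

Where does the step lead? The step has a reaction energy in electronic energy between the minima at the two ends of the path at B3LYP-D3(BJ)/def2-SVP in the gas phase that comes to 5.8 kcal/mol. It also has a reaction energy in electronic energy between the minima at the two ends of the path at ωB97M-V/def2-TZVP//B3LYP-D3(BJ)/def2-SVP in the gas phase that comes to 0.4 kcal/mol.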